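The question is which bonds the step `C[C:8](=[CH2:7])[C:4](F)=[CH2:9].[CH2:1]=[O:2]>>C[C:8]1=[C:4](F)[CH2:9][O:2][CH2:1][CH2:7]1` makes and loses, and what its reaction energy comes to. A fluorine sits on C4 and a methyl group on C8, the two inner carbons of the diene `[CH2:7]=[C:8](C)[C:4](=[CH2:9])F`, while its ends C7 and C9 are unsubstituted methylene carbons. The partner `[CH2:1]=[O:2]` is formaldehyde, whose carbon C1 is double-bonded to the oxygen O2; C1 bears two hydrogens and O2 bears none. As drawn, from left to right, this step is a hetero-Diels-Alder reaction of a diene with a heterodienophile. The product `C[C:8]1=[C:4](F)[CH2:9][O:2][CH2:1][CH2:7]1` is a single molecule, a six-membered ring holding one oxygen. Two bonds form: C7-C1 is a new carbon-carbon bond, and C9-O2 is a new carbon-oxygen bond. C1-O2 drops to a single bond, as do C7-C8 and C4-C9 in the diene, and C8-C4 rises to a double bond. Both reaction energies are taken between the separate, relaxed molecules of the two sides, the reactant side's energy being taken off the product side's; throughout this class two molecules become one; the geometries, the harmonic frequencies and the energies all come from one level, B3LYP-D3(BJ)/def2-SVP in the gas phase; 298.15 K, every species an ideal gas at 1 atm. The electronic reaction energy of this step, -31.4 kcal/mol, becomes -13.3 kcal/mol in free energy: the correction amounts to +18.1 kcal/mol. By itself the entropy term is +13.5 kcal/mol: of two molecules' translation and rotation only one molecule's is left in the product; zero-point energy and thermal enthalpy make up the other +4.6 kcal/mol of the correction. For the 22,021 computed steps of whatever class in which two molecules become one, the largest with 28 non-hydrogen atoms, +18.1 kcal/mol is the median correction, and from +16.1 kcal/mol to +19.7 kcal/mol lie four in five; for a similar step of a class not counted here: add 18.1 kcal/mol to its electronic reaction energy; margin 2.0 kcal/mol. The margin is too narrow for some kinds of joining, though, whose correction is only about 15 kcal/mol. The 648 steps counted for this class have their median correction at +18.7 kcal/mol, and four in five of the corrections lie between +17.1 kcal/mol and +19.4 kcal/mol; the step told here stands inside that range. The reaction energy in free energy of a further step of this class is estimated by its electronic reaction energy plus 18.7 kcal/mol, the margin being 1.6 kcal/mol, that range's farthest reach from its median; the two margins come from how far the corrections scatter; the error of the level itself is in neither. On this step the rule by the count of molecules gives -13.3 kcal/mol, which is the computed value to the tenth. The class's rule on this step: -31.4 kcal/mol plus 18.7 kcal/mol gives -12.7 kcal/mol, 0.6 kcal/mol from the computed -13.3 kcal/mol, inside the class's margin of 1.6 kcal/mol; here the coarser rule comes nearer.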